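`CCO[C@H:5](C)[CH2:9][N+:6](C)(C)[O-:7]`

Three bonds carry this step, H5-O7, H5-C5 and C9-N6, and you find all three in the reaction as drawn: `CCO[C@H:5](C)[CH2:9][N+:6](C)(C)[O-:7]>>CCO[C:5](C)=[CH2:9].C[N:6](C)[OH:7]`. As drawn, from left to right, this step is a Cope elimination. What are you looking at on the left? One molecule, an amine oxide: N6 carries two methyl groups, C9 and O7, with a formal positive charge on N6 and a formal negative charge on O7. C9 is a methylene carbon. Its neighbour C5 carries a methyl group, an ethoxy group and H5, and C5 is a stereocentre as drawn. What stands on the right? Two neutral molecules. Which atoms change partners? H5 passes from C5 to O7: H5-C5 breaks and H5-O7 forms. C9-N6 breaks too, which releases N6 and O7 as dimethylhydroxylamine, `CN(C)O`. C5-C9 rises to a double bond. That gives the other product, the enol ether `[CH2:9]=[C:5](C)OCC`, in which C5 is no longer a stereocentre and C9 is a terminal methylene carbon.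

One level serves throughout, B3LYP-D3(BJ)/def2-SVP, and the energies are electronic; barriers are heights above the reactant at its lowest located minimum; every structure stays as optimised in the gas phase; a solvent model changes the energy alone. This step's barrier stands at 23.7 kcal/mol in the gas phase and at 27.7 kcal/mol in a conductor-like polarizable continuum model of acetonitrile, a shift of +4.0 kcal/mol with the change of medium. Taking the 73 counted steps of the class together, the median shift of the barrier is +4.5 kcal/mol; eight of ten lie between +2.5 kcal/mol and +5.5 kcal/mol; this step belongs to those counted and lies within that span. For a further step that belongs to this class, the class's rule gives that step's barrier in the conductor-like model of acetonitrile as the one in the gas phase plus 4.5 kcal/mol; the margin that goes with the estimate is 2.0 kcal/mol, the span's greatest distance from the median; the margin tells how well the one medium's barrier can stand in for the other's, nothing on the continuum model's accuracy. Worked through for this step, 23.7 kcal/mol plus 4.5 kcal/mol equals 28.2 kcal/mol; the calculation in the conductor-like model of acetonitrile gives 27.7 kcal/mol; the two lie 0.5 kcal/mol apart, inside the margin; had nothing been added, 4.0 kcal/mol would lie between the two. B3LYP-D3(BJ)/def2-SVP puts this step's gas-phase barrier too low: on the same geometries ωB97M-V/def2-TZVP gives 32.6 kcal/mol.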